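The case under discussion is drawn as `O=[C:4]=[CH2:8].CC(C(C)C)=[C:7]=[O:6]>>C/C(C(C)C)=[C:7]1\[CH2:8][C:4](=O)[O:6]1`. On the left, C8 carries two hydrogens and C4 carries a single oxygen, with nothing else attached to that ketene. In the second ketene, C7 carries O6, and the carbon next to C7 bears a methyl group and an isopropyl group. C8-C7 forms and C4-O6 forms, so C7, C8, C4 and O6 make up a four-membered ring in `C/C(=[C:7]1\[CH2:8][C:4](=O)[O:6]1)C(C)C`. C8-C4 drops to a single bond and C7-O6 drops to a single bond. The carbon with the methyl and isopropyl groups stays doubly bonded to C7, outside the ring as drawn.

The step drawn here, read from left to right, is a [2+2] cycloaddition of two ketenes to a 4-alkylidene beta-lactone (the diketene type).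

The saddle point and the minima on both sides were optimised at B3LYP-D3(BJ)/def2-SVP, and each of the five further levels discussed here is a single point on those geometries. How far does the barrier of this one saddle point lie from its value at the geometry's own level, once another level is used? How high is it at each of them? And what of the reaction energy?

For what comes now, unless something else is named, an energy here is an electronic energy at B3LYP-D3(BJ)/def2-SVP in the gas phase, and a barrier is counted from the separated molecules.

The levels are taken one functional after another, and the basis sets in turn within each. Beginning with the geometry's own functional, in electronic energy in the gas phase, the change from B3LYP-D3(BJ)/def2-SVP to B3LYP-D3(BJ)/6-31G(d)//B3LYP-D3(BJ)/def2-SVP lowers the barrier, counted from the separated molecules, by 1.6 kcal/mol. A second functional comes next: in electronic energy in the gas phase, the change from B3LYP-D3(BJ)/def2-SVP to M06-2X/6-31G(d)//B3LYP-D3(BJ)/def2-SVP raises the barrier, counted from the separated molecules, by 1.3 kcal/mol. With its other basis set, in electronic energy in the gas phase, the change from B3LYP-D3(BJ)/def2-SVP to M06-2X/def2-TZVP//B3LYP-D3(BJ)/def2-SVP raises the barrier, counted from the separated molecules, by 3.2 kcal/mol. A third functional is then taken up: in electronic energy in the gas phase, the change from B3LYP-D3(BJ)/def2-SVP to ωB97X-D/6-311+G(d,p)//B3LYP-D3(BJ)/def2-SVP raises the barrier, counted from the separated molecules, by 2.4 kcal/mol. Its other basis set completes the series: in electronic energy in the gas phase, the change from B3LYP-D3(BJ)/def2-SVP to ωB97X-D/def2-TZVP//B3LYP-D3(BJ)/def2-SVP raises the barrier, counted from the separated molecules, by 3.1 kcal/mol.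

As for the barriers themselves, the barrier in electronic energy above the separated molecules in the gas phase, always with the saddle point and the minima on both sides as optimised at B3LYP-D3(BJ)/def2-SVP, comes to 21.4 kcal/mol at B3LYP-D3(BJ)/def2-SVP, 19.7 kcal/mol at B3LYP-D3(BJ)/6-31G(d), 22.7 kcal/mol at M06-2X/6-31G(d), 24.6 kcal/mol at M06-2X/def2-TZVP, 23.8 kcal/mol at ωB97X-D/6-311+G(d,p) and 24.5 kcal/mol at ωB97X-D/def2-TZVP.

Now the reaction energies, in the same order of levels. The step from the two ketenes to `C/C(=C1\CC(=O)O1)C(C)C` comes with a reaction energy of -30.5 kcal/mol in electronic energy between the separate, relaxed molecules of the two sides at B3LYP-D3(BJ)/def2-SVP in the gas phase. With the basis set changed, the computed value is a reaction energy of -32.6 kcal/mol in electronic energy between the separate, relaxed molecules of the two sides at B3LYP-D3(BJ)/6-31G(d)//B3LYP-D3(BJ)/def2-SVP in the gas phase. The second functional brings a reaction energy of -36.3 kcal/mol in electronic energy between the separate, relaxed molecules of the two sides at M06-2X/6-31G(d)//B3LYP-D3(BJ)/def2-SVP in the gas phase. Its other basis set gives a reaction energy of -29.2 kcal/mol in electronic energy between the separate, relaxed molecules of the two sides at M06-2X/def2-TZVP//B3LYP-D3(BJ)/def2-SVP in the gas phase. For the third functional, the calculation has a reaction energy of -30.2 kcal/mol in electronic energy between the separate, relaxed molecules of the two sides at ωB97X-D/6-311+G(d,p)//B3LYP-D3(BJ)/def2-SVP in the gas phase. The series ends with a reaction energy of -30.1 kcal/mol in electronic energy between the separate, relaxed molecules of the two sides at ωB97X-D/def2-TZVP//B3LYP-D3(BJ)/def2-SVP in the gas phase.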